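What the forecaster had before it was the drawing of the reaction and the list of bonds that change; the energies, lengths and bond orders of the calculation were closed to it. The step as drawn is `C[C:4]1=[CH:2][C@@H:3]2[C:9](=O)[O:7][C@H:6]1[CH:5]=[C:10]2c1ccc([N+](=O)[O-])cc1>>C[c:4]1[cH:2][cH:3][c:10](-c2ccc([N+](=O)[O-])cc2)[cH:5][cH:6]1.O=[C:9]=[O:7]`. The step drawn here, read from left to right, is a retro-Diels-Alder loss of carbon dioxide from the bicyclic adduct of a 2-pyrone and an alkyne.

The reactant is a six-membered carbocycle spanned by a lactone bridge. C3 and C6 carry that bridge: C3 is bonded to the carbonyl carbon C9, C6 is bonded to the oxygen O7, and C9 and O7 are bonded to each other. C4 bears the methyl group and C10 bears the nitrophenyl group. The double bonds of the ring, as drawn in the reactant, join C2 to C4 and C10 to C5. Two bonds break, C3-C9 and C6-O7, and C9 and O7 leave as carbon dioxide. The carbocycle ends as an aromatic ring carrying the methyl group and the nitrophenyl group.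

The forecaster reasoned that the collapse into a stable aromatic ring and a very stable linear molecule would release a great deal of energy. It concluded that so strongly exothermic a fragmentation should have an early transition state. Both bridge bonds would then be stretched only moderately. The forecaster expected the carbon-carbon bond to be the longer of the two, on the mistaken premise that electron density or radical character at C3 should spread through C10 into the nitrophenyl ring (C10 is the middle carbon of an allyl unit, so the spread on that side would be to C5 instead). It expected the carbon-oxygen bond to stay slightly shorter, since the methyl group on C4 should ease the electron deficiency at C6. The forecaster reasoned that the aromatization should reduce the cost of breaking the bonds, and that the conjugating nitrophenyl and methyl groups should reduce it further.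

The computed path comes next. The path runs in one stage. How far have the two bridge bonds stretched at the saddle point? For the bond from C3 to the carbonyl carbon, the optimised structures have C3-C9 at 1.55 Å at the reactant end of the path and C3-C9 at 1.72 Å at the transition state. The forecast of 2.22 Å for C3-C9 came out 0.50 Å too long. The bridge bond to oxygen comes out with C6-O7 at 1.47 Å at the reactant end of the path and C6-O7 at 1.94 Å at the transition state. The forecast of 2.02 Å for C6-O7 came out 0.08 Å too long, which counts as a hit.

Lengths alone leave open what has happened to the bonding across the whole ring. By bond order is meant the Wiberg bond order in the IAO basis, by charge the IAO charge, at B3LYP-D3(BJ)/def2-SVP. The saddle point has a C3-C9 bond order of 0.68 at the transition state and a C6-O7 bond order of 0.45. The departing fragment shows an O7-C9 bond order of 1.40. Around C3, the ring has a C3-C2 bond order of 1.09 and a C3-C10 bond order of 1.07. Around C6, the calculation gives a C4-C6 bond order of 1.13 and a C6-C5 bond order of 1.19. The two bonds drawn double in the ring stand at a C2-C4 bond order of 1.69 and a C10-C5 bond order of 1.62.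

How much of the change in bonding is done at the saddle point? C3-C9 has covered 25% of the way to its product bond order, and C6-O7 has covered 50% of the way to its product bond order. On average the two breaking bonds stand at 38% of their change in bond order, and the step has a synchronicity of 0.67 at the transition state. At the transition state, C6-O7 is further along than C3-C9. The blind forecast that the transition state would be early holds: this is an early transition state.

The energies remain, and the convention for them needs stating once. Here, what follows is electronic energy at ωB97M-V/def2-TZVP on geometries from B3LYP-D3(BJ)/def2-SVP in the gas phase wherever nothing else is named, with each barrier counted from the reactant at its lowest located minimum. For the whole step, the calculation has a -42.2 kcal/mol reaction energy in electronic energy between the separate, relaxed molecules of the two sides at ωB97M-V/def2-TZVP//B3LYP-D3(BJ)/def2-SVP in the gas phase. The climb to the saddle point is a barrier in electronic energy above the reactant at its lowest located minimum at ωB97M-V/def2-TZVP//B3LYP-D3(BJ)/def2-SVP in the gas phase that comes to 18.9 kcal/mol. The blind forecast of 26.0 kcal/mol for the barrier in electronic energy above the reactant at its lowest located minimum at ωB97M-V/def2-TZVP//B3LYP-D3(BJ)/def2-SVP in the gas phase came out 7.1 kcal/mol too high.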